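Student: When the vinyl azide `C=CN=[N+]=[N-]` meets the methylcyclopropene `CC1=CC1`, what happens along the way to `C=CN1N=N[C@]2(C)C[C@H]12`, and how high is the climb?

Tutor: Let us begin at the reactant end, with nothing yet changed, and simply read the two molecules. With labels, the azide is `C=C[N:3]=[N+:7]=[N-:5]`. N3 is the nitrogen that carries the vinyl group, N7 is the middle nitrogen with the formal positive charge, and N5 is the terminal nitrogen with the formal negative charge. The other partner is `C[C:6]1=[CH:8]C1`, a ring of three carbons. Its double bond runs between C6, which bears the methyl group, and C8, which bears a hydrogen.

Now look at the product, `C=C[N:3]1[N:7]=[N:5][C@:6]2(C)C[C@H:8]12`. N3 is bonded to C8 and N5 is bonded to C6, so two bonds form: N3-C8 forms and N5-C6 forms. C8-C6 drops to a single bond, and the small carbon ring stays intact beside the new ring. N3-N7 drops to a single bond as well. The product therefore has two rings that share the edge between C6 and C8. At the transition state the reacting atoms N3, N7, N5, C6 and C8 form a ring of five atoms.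

That leaves several things open. How many stages does the path have? Where on it does the transition state lie? How do the two new bonds stand relative to each other there? And how high is the barrier?

Two conventions are needed for what comes next. On the energies, what follows is electronic energy at B3LYP-D3(BJ)/def2-SVP in the gas phase wherever nothing else is named, with each barrier counted from the complex of the two partners. On the bonds, bond orders are Wiberg bond orders in the IAO basis.

Take the number of stages to start with: the path has a single stage.

Now walk along it, keeping your eye on the two gaps between nitrogen and carbon. Near the start, at 3% of the stretch of the path in which the bonds change the electronic energy at B3LYP-D3(BJ)/def2-SVP in the gas phase is 8.9 kcal/mol above the complex of the two partners, with N3-C8 at 2.51 Å (bond order 0.06), N5-C6 at 2.59 Å (0.06).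

The next thing to look for is the top of the path. In the calculation, the transition state comes at 31% of the stretch of the path in which the bonds change. There the optimised geometry tells us where the atoms stand: at 31% of the stretch of the path in which the bonds change the electronic energy at B3LYP-D3(BJ)/def2-SVP in the gas phase is 14.4 kcal/mol above the complex of the two partners, with N3-C8 at 2.26 Å (bond order 0.24), N5-C6 at 2.24 Å (0.26). As for its character, judged by how far the bond changes have come, the transition state is early.

What about the two new bonds at that point? The computed bond orders say that at the transition state, N5-C6 and N3-C8 are about equally far along.

For the height of the climb, the path's own level yields a barrier of 14.4 kcal/mol in electronic energy above the complex of the two partners at B3LYP-D3(BJ)/def2-SVP in the gas phase. A second energy evaluation on the same geometry leads to a barrier of 18.9 kcal/mol in electronic energy above the complex of the two partners at ωB97M-V/def2-TZVP//B3LYP-D3(BJ)/def2-SVP in the gas phase.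

Beyond the top, you can ask where each new bond reaches its midpoint. For one, N5-C6 is half changed at 50% of the stretch of the path in which the bonds change. For the other, N3-C8 is half changed at 53% of that stretch.

Finally, look at the product end, where the five-membered ring is closed and both contacts between nitrogen and carbon are real bonds: at 100% of the stretch of the path in which the bonds change the electronic energy at B3LYP-D3(BJ)/def2-SVP in the gas phase is 37.5 kcal/mol below the complex of the two partners, with N3-C8 at 1.54 Å (bond order 0.94), N5-C6 at 1.49 Å (0.98).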